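In `CC[C:9]1=[C:6](C(F)(F)F)[O:10][C:3](=[O:7])[C:8]1=[O:2]>>CC[C:9]([C:6](C(F)(F)F)=[O:10])=[C:8]=[O:2].[C-:3]#[O+:7]`, the bonds to be broken are O10-C3 and C3-C8. As drawn, from left to right, this step is a loss of carbon monoxide from a furan-2,3-dione to an alpha-oxoketene. The reactant, `CC[C:9]1=[C:6](C(F)(F)F)[O:10][C:3](=[O:7])[C:8]1=[O:2]`, is a five-membered ring of four carbons and one oxygen. C3 and C8 are adjacent carbonyl carbons, bearing O7 and O2 respectively. O10 is the ring oxygen, joined to C3 and C6, and C6 and C9 share the carbon-carbon double bond of the ring. C6 carries the trifluoromethyl group, and C9 carries the ethyl group. Two molecules stand on the product side. One is carbon monoxide, `[C-:3]#[O+:7]`, made up of C3 and O7, in which C3-O7 rises to a triple bond, with a formal negative charge on C3 and a formal positive charge on O7. The other is the open-chain `CC[C:9](=[C:8]=[O:2])[C:6](=[O:10])C(F)(F)F`. No bond on the product side joins a pair of atoms that was unconnected in the reactant. In this open chain, C8-C9 rises to a double bond, and C8 is the ketene carbon, doubly bonded to both C9 and O2. C9-C6 drops to a single bond. C6-O10 rises to a double bond, and C6 is a ketone carbon bearing the trifluoromethyl group. A reaction energy is the difference between the separate, relaxed molecules of the two sides; the comparison is of electronic energies in the gas phase; both levels are run on one set of geometries, from B3LYP-D3(BJ)/def2-SVP. The reaction energy of this step is 18.4 kcal/mol at B3LYP-D3(BJ)/def2-SVP, 11.7 kcal/mol at ωB97M-V/def2-TZVP: a shift of -6.7 kcal/mol. Among the 350 steps counted for this class, the median shift is -8.0 kcal/mol and eight of ten fall between -8.7 kcal/mol and -6.3 kcal/mol; this step is among those counted and lies inside that span. Given a further step of the class, take 8.0 kcal/mol off its reaction energy at B3LYP-D3(BJ)/def2-SVP to estimate the one at ωB97M-V/def2-TZVP, give or take 1.7 kcal/mol, that span's farthest reach from its median; it is the shift's spread that the margin measures: how near either level comes to the true value is another matter. Applied to this step, the rule turns 18.4 kcal/mol into 10.4 kcal/mol (less 8.0 kcal/mol), where ωB97M-V/def2-TZVP gives 11.7 kcal/mol; the two values lie 1.3 kcal/mol apart, inside the margin.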